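Could you walk me through this step, which bonds change and how high the barrier is?

Gladly. Start with the drawing: `CO[C@@]([C@H]1C=CCn2c(=O)n(CS)c(=O)n21)([O-:9])[NH+:5]1CCCC1.c1cc[nH:2][c:10](=[O:8])c1>>CO[C@@]([C@H]1C=CCn2c(=O)n(CS)c(=O)n21)([OH:9])[N:5]1CCCC1.c1cc[n:2][c:10]([OH:8])c1`. One carbon of the substrate carries four groups: a methoxy group, O9 with a formal negative charge, N5 with a formal positive charge, and a ring carbon of the fused bicyclic part. N5 belongs to a pyrrolidine ring and bears H5. The two charged atoms therefore sit on the same carbon. In the pyridone, N2 bears H2, and its ring neighbour C10 bears O8.

Now compare the two sides. In the products O9 bears the former H2 and O8 bears the former H5, and the formal charges on O9 and N5 are gone. So O9-H2 and H5-O8 form, and N5-H5 and N2-H2 break.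

The drawing shows a proton relay through 2-pyridone that turns a zwitterionic tetrahedral adduct into the neutral one.

What might one say from the structures alone? The forecaster reasoned that charge separation across a single carbon should be very costly. It expected neutralising those charges to release a great deal of energy. It concluded that the barrier should be mainly the cost of compressing the ring formed by the two partners and of moving the protons. The forecaster argued that the bare alkoxide at O9 should be an extremely strong base. It expected the N2-H2 bond to be fairly acidic, so that bond should stretch strongly at the saddle point. The forecaster reasoned that H5 would respond to the charge building on O8, so N5-H5 should stretch moderately.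

Now the computed structures. In the reactant the computation shows an N5-H5 separation of 1.05 Å at the path's start and N2-H2 measuring 1.04 Å at the reactant end of the path. The saddle point shows O9-H2 measuring 1.16 Å and H5-O8 at 1.43 Å and N5-H5 at 1.11 Å and N2-H2 at 1.34 Å at the saddle point. Take the pyrrolidine nitrogen: the forecast of 1.18 Å for N5-H5 lay 0.07 Å too long. The guess of 1.30 Å for N2-H2 turned out 0.04 Å too short.

How far have the bonds changed there? The bond orders are Wiberg's, by GFN2-xTB. The saddle point carries N5-H5 with a bond order of 0.66 in the transition structure and N2-H2 with a bond order of 0.38. For the bonds to O9 and O8, the same structure has O9-H2 with a bond order of 0.49 and H5-O8 with a bond order of 0.23. In the pyridone part, the carbon-oxygen bond appears as O8-C10 with a bond order of 1.36. The products have an O9-H2 distance of 0.99 Å at the product end and H5-O8 measuring 1.01 Å at the product end of the path.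

What is the barrier, then? Both energies and geometries come from OrbMol v2, a neural network potential. Gas-phase electronic energy is meant, measured from the minimum on the reactant side, if nothing else is said; at the reactant end the molecules form a single complex. The calculation gives a barrier that comes to 5.0 kcal/mol. The blind forecast of 3.0 kcal/mol for the barrier was 2.0 kcal/mol too low. The step closes with a reaction energy that comes to -1.4 kcal/mol from one end of the path to the other, the products staying together as one complex. At this level, and from complex to complex, the step releases less energy than the forecaster expected from neutralising the charges. The barrier is that of a single starting conformer. The potential approximates ωB97M-V/def2-TZVPD. The energy of the saddle point was lowered by three tenths of a kcal/mol, a correction fitted to DFT on similar steps.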